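What does this one step cost? I start with the drawing: `CC(C)O[C:2]([CH-:5][N+:6]#[C:4]C)=[C:1](C)[CH3:10]>>CC(C)O/[C:2](=[CH:5]/[N:6]=[CH:4]/C)[C:1](C)=[CH2:10]`. As drawn, from left to right, this step is a [1,6] shift of hydrogen from a methyl group, cis to the dipole on the far carbon of the vinyl group, to the nitrile carbon of a C-vinyl nitrile ylide, giving a 2-azatriene.

I read the left side atom by atom. H10 is bonded to C10, a methyl carbon on C1. C1 also carries a second methyl group and is double-bonded to C2. C2 bears an isopropoxy group and is joined to C5. C5 carries the formal minus charge, and N6 next to it carries the formal plus. N6 is triple-bonded to C4, and C4 bears a methyl group.

Now the right side. The former H10 is on C4. That settles the drawn change: H10-C4 forms and H10-C10 breaks. The skeleton reorganises as well. C10-C1 rises to a double bond, C2-C5 rises to a double bond, C1-C2 drops to a single bond, and N6-C4 drops to a double bond.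

So one hydrogen crosses between two carbons that are five bonds apart in the chain. How long are its two bonds at the saddle point? The optimised structure has 1.47 Å for H10-C4 and 1.29 Å for H10-C10 at the transition state. For scale, I take H10-C10 at 1.11 Å at the reactant end of the path and H10-C4 at 1.11 Å at the product end of the path.

Which of the two bonds has come further? I need a measure for that. By bond order is meant the Wiberg bond order in the IAO basis, by charge the IAO charge, at B3LYP-D3(BJ)/def2-SVP. I find an H10-C4 bond order of 0.36 at the transition state and an H10-C10 bond order of 0.57. H10-C4 stands at 39% of its change in bond order, and H10-C10 stands at 40% of its change in bond order. H10-C10 and H10-C4 are about equally far along at the transition state.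

What about the skeleton at that point? The chain shows a C10-C1 bond order of 1.24 at the transition state, a C2-C5 bond order of 1.27 and a C1-C2 bond order of 1.43.

What charge does the travelling hydrogen carry? I compare the same atom at two points: the calculation has 0.13 e on H10 at the reactant end of the path and 0.12 e on H10 at the transition state. And the carbon receiving it? C4 has -0.04 e on C4 at the reactant end of the path and 0.03 e on C4 at the transition state.

Where does this saddle point lie between the two ends? The saddle point is early, and the path has a single stage.

Now I return to the opening question. The level is ωB97M-V/def2-TZVP//B3LYP-D3(BJ)/def2-SVP in the gas phase, the energies are given in free energy (low modes after Grimme, 1 M) and a barrier is counted from the reactant at its lowest located minimum, unless something else is named. The calculation gives a barrier that comes to 15.5 kcal/mol above the reactant at its lowest located minimum, in free energy (low modes after Grimme, 1 M) at ωB97M-V/def2-TZVP//B3LYP-D3(BJ)/def2-SVP in the gas phase.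

One thing remains: where does the step end? The computed answer is a reaction energy of -24.5 kcal/mol between the reactant and the product, each at its lowest located minimum, in free energy (low modes after Grimme, 1 M) at ωB97M-V/def2-TZVP//B3LYP-D3(BJ)/def2-SVP in the gas phase.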